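Two bonds have to be made in `c1ccc(C[N:7]=[N+:9]=[N-:4])cc1.FC(F)(F)[C:5]#[CH:3]>>FC(F)(F)[c:5]1[n:4][n:9][n:7](Cc2ccccc2)[cH:3]1`: N7-C3 and N4-C5. As for bonds to be broken, the drawing has none: each atom stays joined to its old neighbours. N7 carries the benzyl group of the azide, and N4 is the terminal nitrogen of its chain. C3 carries the hydrogen of the alkyne, and C5 carries the trifluoromethyl group. N7 meets C3, N4 meets C5, and the chain and the alkyne close on each other. The new ring of the product has five atoms. As drawn, from left to right, this step is a 1,3-dipolar cycloaddition of an azide to an alkyne.

What stands between the two separate molecules and that ring? A saddle point does, and two things are open at this stage: how high it lies, and how far its height depends on the way the energy is evaluated. The height of one and the same structure can be quoted as several numbers, all of them correct. So which number is meant when the text says "the barrier"?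

Here, unless something else is named, barriers are counted from the separated molecules and given in electronic energy, in the gas phase, at ωB97M-V/def2-TZVP//B3LYP-D3(BJ)/def2-SVP. For the azide and the alkyne, the calculation finds a barrier of 15.7 kcal/mol above the separated molecules, in electronic energy at ωB97M-V/def2-TZVP//B3LYP-D3(BJ)/def2-SVP in the gas phase.

Does that number stay put when the structures are kept and only the energy evaluation is exchanged? One set of structures, the saddle point and the minima on both sides as optimised at B3LYP-D3(BJ)/def2-SVP, gives a barrier in electronic energy above the separated molecules in the gas phase of 10.6 kcal/mol at B3LYP-D3(BJ)/def2-SVP, 9.9 kcal/mol at B3LYP-D3(BJ)/6-31G(d), 15.0 kcal/mol at M06-2X/6-311+G(d,p), 18.1 kcal/mol at ωB97X-D/def2-TZVP and 15.7 kcal/mol at ωB97M-V/def2-TZVP.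

How far does each of these values stand from the one belonging to the level of the geometry itself? Three comparisons take that value as their reference. To begin, from B3LYP-D3(BJ)/def2-SVP to B3LYP-D3(BJ)/6-31G(d)//B3LYP-D3(BJ)/def2-SVP the barrier, counted from the separated molecules, moves by 0.7 kcal/mol: the two values count as about the same; both barriers are in electronic energy in the gas phase. Next, from B3LYP-D3(BJ)/def2-SVP to M06-2X/6-311+G(d,p)//B3LYP-D3(BJ)/def2-SVP the barrier, counted from the separated molecules, rises by 4.4 kcal/mol; both barriers are in electronic energy in the gas phase. Third, from B3LYP-D3(BJ)/def2-SVP to ωB97X-D/def2-TZVP//B3LYP-D3(BJ)/def2-SVP the barrier, counted from the separated molecules, rises by 7.5 kcal/mol; both barriers are in electronic energy in the gas phase.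

One question remains: where does the step lead once both new bonds stand and the ring is closed?

The path shows a reaction energy of -75.9 kcal/mol between the minima at the two ends of the path, in electronic energy at B3LYP-D3(BJ)/def2-SVP in the gas phase.

The step has a reaction energy of -77.7 kcal/mol between the minima at the two ends of the path, in electronic energy at ωB97M-V/def2-TZVP//B3LYP-D3(BJ)/def2-SVP in the gas phase.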